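How high is the barrier of this step? Turn to the drawing, where you read the start and the end: `[Au+:3]<-1(<-[P:6](C2CCCCC2)(C2CCCCC2)c2ccccc2-c2c(cccc2OC)OC)<-[CH:4]#[C:5]1C[NH:8][C:1](=[O:7])C(F)(F)C(C(=[O:2])O)(F)F>>[Au:3](<-[P:6](c1c(cccc1)-c1c(cccc1OC)OC)(C1CCCCC1)C1CCCCC1)/[CH:4]=[C:5]1/[O:7][C:1](C(F)(F)C(C(O)=[O:2])(F)F)=[NH+:8]C1`. OrbMol v2 (a neural network potential) supplied the energies and structures. An arrow in the drawing marks a ligand atom that lends electrons to the metal, and arrows from neighbouring carbons stand together for one side-on hold. What happens here is the closure of a five-membered ring by an amide oxygen on a gold-bound alkyne. What sits on the metal? In the starting complex Au3 carries a dimethoxybiphenylyl dicyclohexylphosphine. Beside it you find the alkyne C4-C5, whose C5 carries a methylene group linked to the nitrogen. That nitrogen holds H8 and C1, and C1 bears O7 and a fluorinated chain ending in a carboxylic acid. This is one step of the cycle, from a complex taken as already formed. In the drawing C5-O7 forms, and Au3-C5 breaks. The complex bears a single positive charge overall, and the counterion was left out.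

The forecaster had the structures, the type of step, the method and a remark on the start, but no number. The forecaster took the electron-rich phosphine as making the gold a somewhat softer acid, still able to hold the alkyne unsymmetrically and to stabilise the vinyl gold product strongly, and judged that its size would leave the attack unhindered. The forecaster judged the ring closure favourable, with the short tether placing O7 near C5 once the amide had turned. It traced the main penalty to the fluorinated chain on C1, which, it reasoned, pulled electron density out of the amide, made O7 a weak nucleophile and destabilised the cationic ring, where positive charge sat on C1, the nitrogen and O7. An ordinary amide would have closed with a modest barrier and clear exothermicity, but here the forecaster raised the barrier and looked for a step nearly thermoneutral, slightly uphill. It reasoned that the gas phase gave the concentrated charge no relief, that the acid offered perhaps minor internal help, and that contacts of the acid or amide in the starting minimum might add a little to both energies. With a poor nucleophile and so little driving force, the saddle point was placed moderately late, with the gold already slipped toward C4.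

What did the calculation find? C5-O7 is 2.02 Å in the transition structure and 1.49 Å at the end. On C5-O7 at the transition state the forecaster offered 2.00 Å, which is 0.02 Å too short. Au3-C5 reads 2.79 Å in the transition structure, against 2.37 Å at the start and 3.00 Å at the end. The guess of 2.70 Å for Au3-C5 at the saddle ended up 0.09 Å too short. Where does the gold go? At the saddle point Au3-C4 measures 2.11 Å; it is 2.27 Å at the start and 2.06 Å at the end. C4-C5 is 1.22 Å at the start, 1.25 Å at the transition state and 1.31 Å at the end. And the amide? O7-C1 moves from 1.21 Å at the start to 1.23 Å at the transition state and to 1.28 Å at the end. At the saddle point the angle P6-Au3-C4 is 177°, at the end 178°. OrbMol v2 approximates ωB97M-V/def2-TZVPD; a small network trained at that level on similar steps corrected the electronic energies. The contact H8···O2 is 1.9 Å at all three points. Energies are gas-phase electronic energy, counted from the starting minimum. You now have your answer: the step climbs a 15.1 kcal/mol barrier. The barrier is that of a single starting conformer. The forecast of 15.0 kcal/mol for the barrier was 0.1 kcal/mol too low. The end lies 6.7 kcal/mol above the start. On the end minus the start the forecaster named 3.0 kcal/mol, which is 3.7 kcal/mol too low.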